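`N#CC[N:1]=[N+:6]=[N-:7].CC(=O)O[CH:4]=[CH2:5]`

Let us start with the ring of five reacting atoms: N1, N6 and N7 of the azide `N#CCN=[N+]=[N-]`, and C4 and C5 of the vinyl acetate `C=COC(C)=O`. We write the whole step with labels as `N#CC[N:1]=[N+:6]=[N-:7].CC(=O)O[CH:4]=[CH2:5]>>CC(=O)O[C@@H:4]1[N:7]=[N:6][N:1](CC#N)[CH2:5]1`. N1 carries the cyanomethyl group, N7 is the free end of the azide, C4 carries the acetoxy group, and C5 is the methylene end. Two bonds form: N1-C5 forms, and N7-C4 forms. C5-C4 and N1-N6 each drop to a single bond, and the product `CC(=O)O[C@H]1CN(CC#N)N=N1` is a ring of three nitrogens and two carbons.

Now we ask: how high is the barrier? And from where do we count it, and with which method? One saddle point, several honest numbers. We fix a convention before any of them goes on the board: energies are given in electronic energy at ωB97M-V/def2-TZVP//B3LYP-D3(BJ)/def2-SVP in the gas phase, unless something else is named, and a barrier is counted from the separated molecules.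

Under that convention the calculation gives a 19.8 kcal/mol barrier in electronic energy above the separated molecules at ωB97M-V/def2-TZVP//B3LYP-D3(BJ)/def2-SVP in the gas phase.

The starting point of the count comes next. What does the climb look like when the two molecules already sit side by side? From that other zero we have a 23.3 kcal/mol barrier in electronic energy above the complex of the two partners at ωB97M-V/def2-TZVP//B3LYP-D3(BJ)/def2-SVP in the gas phase. For the level that supplied the geometries, counted from the complex of the two partners the barrier in electronic energy at B3LYP-D3(BJ)/def2-SVP in the gas phase is 6.4 kcal/mol higher than counted from the separated molecules. One caution: in a basis of this size each partner borrows the other's basis functions once the two are close, which lowers the complex and the transition state by a few kcal/mol against the separated molecules (basis-set superposition).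

Next we hold the geometries and change only the method. What does each one say about the same saddle point? Side by side, keeping the structures of the saddle point and of the minima on both sides as B3LYP-D3(BJ)/def2-SVP gave them, the barrier in electronic energy above the separated molecules in the gas phase is 13.4 kcal/mol at B3LYP-D3(BJ)/def2-SVP, 19.8 kcal/mol at B3LYP/6-31G(d), 13.4 kcal/mol at PBE0-D3(BJ)/def2-SVP, 22.6 kcal/mol at ωB97X-D/def2-TZVP and 19.8 kcal/mol at ωB97M-V/def2-TZVP. Read as shifts against the geometry's own level, going from B3LYP-D3(BJ)/def2-SVP to B3LYP/6-31G(d)//B3LYP-D3(BJ)/def2-SVP, in electronic energy in the gas phase, raises the barrier, counted from the separated molecules, by 6.4 kcal/mol. Then, going from B3LYP-D3(BJ)/def2-SVP to PBE0-D3(BJ)/def2-SVP//B3LYP-D3(BJ)/def2-SVP, in electronic energy in the gas phase, moves the barrier, counted from the separated molecules, by 0.0 kcal/mol, which counts as about the same. And for the third of them, going from B3LYP-D3(BJ)/def2-SVP to ωB97X-D/def2-TZVP//B3LYP-D3(BJ)/def2-SVP, in electronic energy in the gas phase, raises the barrier, counted from the separated molecules, by 9.2 kcal/mol.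

The medium is what remains on our board. What does a continuum around the molecules do to this number? For acetonitrile in one model, going from the gas phase to a conductor-like polarizable continuum model of acetonitrile at B3LYP-D3(BJ)/def2-SVP, in electronic energy, raises the barrier, counted from the separated molecules, by 2.6 kcal/mol. In the other model of it, going from the gas phase to the SMD (solvation model based on density) continuum model of acetonitrile at B3LYP-D3(BJ)/def2-SVP, in electronic energy, moves the barrier, counted from the separated molecules, by 0.8 kcal/mol, which counts as about the same. Turning to toluene, going from the gas phase to a conductor-like polarizable continuum model of toluene at B3LYP-D3(BJ)/def2-SVP, in electronic energy, raises the barrier, counted from the separated molecules, by 1.5 kcal/mol. Finally, going from the gas phase to the SMD (solvation model based on density) continuum model of toluene at B3LYP-D3(BJ)/def2-SVP, in electronic energy, moves the barrier, counted from the separated molecules, by 0.3 kcal/mol, which counts as about the same.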